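`CC(C)/[CH:2]=[S+:3]/[O-:6].c1csc([CH:4]=[CH2:1])n1`

Study notes on this step, for later. C2 bears an isopropyl group and a hydrogen and is double-bonded to S3, and S3 carries O6, the oxide oxygen, with a formal plus on sulfur and a formal minus on oxygen. On the other molecule, C4 bears the thiazole ring, attached through the ring carbon between sulfur and nitrogen, and C1 is the bare methylene end of the alkene.

As drawn: `CC(C)/[CH:2]=[S+:3]/[O-:6].c1csc([CH:4]=[CH2:1])n1>>CC(C)[C@@H:2]1[S:3][O:6][CH2:1][C@@H:4]1c1nccs1`. As drawn, from left to right, this step is a 1,3-dipolar cycloaddition of a sulfine (a thiocarbonyl oxide) to an alkene.

From the labels: C2-C4 forms, O6-C1 forms, C2-S3 drops to a single bond and C4-C1 drops to a single bond. The product ring holds C2, S3, O6, C1 and C4, five atoms in all. The transition state is endo, with the reacting atoms in a ring of five atoms.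

How high should the climb be, and how much energy should come out? The forecaster reasoned that the sulfine would be only a modestly activated partner. It expected the vinylthiazole to be an ordinary alkene, and it guessed the barrier from those two judgements. The forecaster argued that two new single bonds would replace two pi bonds. It thought the carbon-sulfur pi bond would be the weak one of the pair. It thought that the sulfur-oxygen single bond in the ring would not be strong. It expected the conjugation of the thiazole with the alkene to be lost, and it judged the step clearly exothermic but not enormously so.

Energies now. The level is ωB97M-V/def2-TZVP//B3LYP-D3(BJ)/def2-SVP in the gas phase and the energies are given in electronic energy, unless something else is named; a barrier is counted from the separated molecules. For the climb to the saddle point, the calculation gives a barrier of 15.9 kcal/mol in electronic energy above the separated molecules at ωB97M-V/def2-TZVP//B3LYP-D3(BJ)/def2-SVP in the gas phase. The blind forecast of 18.0 kcal/mol for the barrier in electronic energy above the separated molecules at ωB97M-V/def2-TZVP//B3LYP-D3(BJ)/def2-SVP in the gas phase came out 2.1 kcal/mol too high.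

One saddle point carries several numbers, and each stays tied to its level. Side by side, the barrier in electronic energy above the separated molecules in the gas phase, always with the saddle point and the minima on both sides as optimised at B3LYP-D3(BJ)/def2-SVP, comes to 3.2 kcal/mol at B3LYP-D3(BJ)/def2-SVP, 17.3 kcal/mol at B3LYP/6-31G(d), 4.5 kcal/mol at B3LYP-D3(BJ)/6-31G(d), 19.2 kcal/mol at ωB97X-D/def2-TZVP and 15.9 kcal/mol at ωB97M-V/def2-TZVP. Three shifts against the geometry's own level are worth keeping. In electronic energy in the gas phase, the change from B3LYP-D3(BJ)/def2-SVP to B3LYP/6-31G(d)//B3LYP-D3(BJ)/def2-SVP raises the barrier, counted from the separated molecules, by 14.1 kcal/mol. Then, in electronic energy in the gas phase, the change from B3LYP-D3(BJ)/def2-SVP to B3LYP-D3(BJ)/6-31G(d)//B3LYP-D3(BJ)/def2-SVP raises the barrier, counted from the separated molecules, by 1.3 kcal/mol. And in electronic energy in the gas phase, the change from B3LYP-D3(BJ)/def2-SVP to ωB97X-D/def2-TZVP//B3LYP-D3(BJ)/def2-SVP raises the barrier, counted from the separated molecules, by 16.0 kcal/mol.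

Last come the continuum solvents. Going from the gas phase to a conductor-like polarizable continuum model of acetonitrile at B3LYP-D3(BJ)/def2-SVP, in electronic energy, raises the barrier, counted from the separated molecules, by 3.3 kcal/mol, and going from the gas phase to the SMD (solvation model based on density) continuum model of acetonitrile at B3LYP-D3(BJ)/def2-SVP, in electronic energy, raises the barrier, counted from the separated molecules, by 2.7 kcal/mol. The second solvent comes next. Going from the gas phase to a conductor-like polarizable continuum model of toluene at B3LYP-D3(BJ)/def2-SVP, in electronic energy, raises the barrier, counted from the separated molecules, by 1.7 kcal/mol, and going from the gas phase to the SMD (solvation model based on density) continuum model of toluene at B3LYP-D3(BJ)/def2-SVP, in electronic energy, raises the barrier, counted from the separated molecules, by 1.9 kcal/mol.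

Now where the step leads. The path ends with a -24.7 kcal/mol reaction energy in electronic energy between the minima at the two ends of the path at ωB97M-V/def2-TZVP//B3LYP-D3(BJ)/def2-SVP in the gas phase. The same path has a -28.9 kcal/mol reaction energy in electronic energy between the minima at the two ends of the path at B3LYP-D3(BJ)/def2-SVP in the gas phase. The two sides show a -35.1 kcal/mol reaction energy in electronic energy between the separate, relaxed molecules of the two sides at ωB97M-V/def2-TZVP//B3LYP-D3(BJ)/def2-SVP in the gas phase. The blind forecast of -24.0 kcal/mol for the reaction energy in electronic energy between the separate, relaxed molecules of the two sides at ωB97M-V/def2-TZVP//B3LYP-D3(BJ)/def2-SVP in the gas phase came out 11.1 kcal/mol too high.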